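Across several levels of theory on one set of geometries, how high is the barrier of the step `FC(F)(F)[C:5](=[CH2:9])[N-:1][N+:2]#[C:3]C(F)(F)F>>FC(F)(F)[C:5]1=[N:1][N:2]=[C:3](C(F)(F)F)[CH2:9]1`, and what is its reaction energy?

One bond has to be made, C3-C9, and no bond has to be broken. C9 is the methylene end, doubly bonded to C5, and C5 carries one trifluoromethyl group. C3 carries the other trifluoromethyl group and is triply bonded to N2. The atoms run C9, C5, N1, N2, C3 along the chain, so the new bond closes a five-membered ring. As drawn, N1-C5 rises to a double bond and C5-C9 drops to a single bond. C3-N2 is triple on the left and double on the right. N1 bears the formal negative charge and N2 the formal positive one, and the product bears no formal charges. As drawn, from left to right, this step is a 1,5-electrocyclisation of an N-vinyl nitrile imine.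

The saddle point and the minima on both sides were optimised at B3LYP-D3(BJ)/def2-SVP, and each of the other levels is a single point on those geometries. The level is B3LYP-D3(BJ)/def2-SVP in the gas phase, the energies are given in electronic energy and a barrier is counted from the minimum at the reactant end of the path, unless something else is named. What does going to another level do to the barrier of this step? Which way does each shift go, and by how much?

Two of the other levels share one basis set: M06-2X/6-311+G(d,p) and ωB97X-D/6-311+G(d,p). For the first of this pair, going from B3LYP-D3(BJ)/def2-SVP to M06-2X/6-311+G(d,p)//B3LYP-D3(BJ)/def2-SVP, in electronic energy in the gas phase, moves the barrier, counted from the minimum at the reactant end of the path, by 0.6 kcal/mol: the two values count as about the same. For its partner, going from B3LYP-D3(BJ)/def2-SVP to ωB97X-D/6-311+G(d,p)//B3LYP-D3(BJ)/def2-SVP, in electronic energy in the gas phase, lowers the barrier, counted from the minimum at the reactant end of the path, by 1.4 kcal/mol. The remaining two levels share another basis set: PBE0-D3(BJ)/def2-TZVP and ωB97M-V/def2-TZVP. For the first of these, going from B3LYP-D3(BJ)/def2-SVP to PBE0-D3(BJ)/def2-TZVP//B3LYP-D3(BJ)/def2-SVP, in electronic energy in the gas phase, lowers the barrier, counted from the minimum at the reactant end of the path, by 1.1 kcal/mol. For its partner, going from B3LYP-D3(BJ)/def2-SVP to ωB97M-V/def2-TZVP//B3LYP-D3(BJ)/def2-SVP, in electronic energy in the gas phase, lowers the barrier, counted from the minimum at the reactant end of the path, by 3.2 kcal/mol.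

What are the barriers themselves? The geometry's own level gives this step a 19.4 kcal/mol barrier at B3LYP-D3(BJ)/def2-SVP in the gas phase, in electronic energy, above the minimum at the reactant end of the path. The first level of the first pair assigns the same saddle point an 18.8 kcal/mol barrier at M06-2X/6-311+G(d,p)//B3LYP-D3(BJ)/def2-SVP in the gas phase, in electronic energy, above the minimum at the reactant end of the path. Its partner on that basis set assigns an 18.0 kcal/mol barrier at ωB97X-D/6-311+G(d,p)//B3LYP-D3(BJ)/def2-SVP in the gas phase, in electronic energy, above the minimum at the reactant end of the path. Turning to the second basis set, the calculation finds an 18.3 kcal/mol barrier at PBE0-D3(BJ)/def2-TZVP//B3LYP-D3(BJ)/def2-SVP in the gas phase, in electronic energy, above the minimum at the reactant end of the path. Its partner there yields a 16.2 kcal/mol barrier at ωB97M-V/def2-TZVP//B3LYP-D3(BJ)/def2-SVP in the gas phase, in electronic energy, above the minimum at the reactant end of the path.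

The last question concerns the two ends of the path, the open chain of the reactant and the five-membered ring of the product. The geometry's own level gives the step a -39.8 kcal/mol reaction energy at B3LYP-D3(BJ)/def2-SVP in the gas phase, in electronic energy, between the minima at the two ends of the path. In the same order of levels, the first pair opens with a -48.5 kcal/mol reaction energy at M06-2X/6-311+G(d,p)//B3LYP-D3(BJ)/def2-SVP in the gas phase, in electronic energy, between the minima at the two ends of the path. Its partner assigns a -49.6 kcal/mol reaction energy at ωB97X-D/6-311+G(d,p)//B3LYP-D3(BJ)/def2-SVP in the gas phase, in electronic energy, between the minima at the two ends of the path. The second pair opens with a -46.3 kcal/mol reaction energy at PBE0-D3(BJ)/def2-TZVP//B3LYP-D3(BJ)/def2-SVP in the gas phase, in electronic energy, between the minima at the two ends of the path. The remaining level assigns the step a -51.5 kcal/mol reaction energy at ωB97M-V/def2-TZVP//B3LYP-D3(BJ)/def2-SVP in the gas phase, in electronic energy, between the minima at the two ends of the path.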